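`CC(C)(C)[S@:4](=[O:7])[S:6][CH2:5]c1cc(F)cc(F)c1>>CC(C)(C)[S:4][OH:7].Fc1cc(F)cc([CH:5]=[S:6])c1`

`CCC[CH2:5][S:6][S@:4](C(C)(C)C)=[O:7]>>CCC[CH:5]=[S:6].CC(C)(C)[S:4][OH:7]`

The two reactions shown share their class: either one, taken from left to right as drawn, is a syn elimination of a thiosulfinate over five centres, giving a thiocarbonyl compound and a sulfenic acid.

The 3,5-difluorophenyl member and the propyl member share one working end on the left-hand side: a tert-butyl group on S4, O7 double-bonded to S4, S6 bonded to S4, and C5 bonded to S6, with H5 as one of the two hydrogens on C5. That one molecule is the entire left-hand side of each member. The right-hand side holds two molecules. One is the sulfenic acid, with the tert-butyl group on S4 and O7 between S4 and H5, and it is the identical molecule in both members. The other is a thiocarbonyl compound, with C5 double-bonded to S6 and one hydrogen on C5.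

The bond changes are common to both members. The H5-O7 bond forms. The H5-C5 bond breaks, and the S6-S4 bond breaks. C5-S6 rises to a double bond, and S4-O7 drops to a single bond.

The one group that differs is the group on C5: a 3,5-difluorophenyl ring in the 3,5-difluorophenyl member, a propyl chain in the propyl member. On the left-hand side it is bonded directly to C5, one of the atoms whose bonds change, with S6 one atom along. On the right-hand side it is bonded directly to C5, now the thiocarbonyl carbon, and the sulfenic acid carries none of it.

Gas phase and electronic energy are common to the four reaction energies; a reaction energy is, for both members, the difference between the separate, relaxed molecules of the two sides, left-hand side subtracted from right-hand side; at neither level is a structure relaxed again: reactants and products stand as optimised at B3LYP-D3(BJ)/def2-SVP; which member has the lower, that is the more negative, reaction energy is said only for differences above 1.0 kcal/mol.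

The reaction energies at B3LYP/def2-SVP are 6.6 kcal/mol (the 3,5-difluorophenyl member) and 10.6 kcal/mol (the propyl member); the two differ by 4.0 kcal/mol, with the 3,5-difluorophenyl member the lower.

Taken at B3LYP-D3(BJ)/def2-SVP, the reaction energy is 15.4 kcal/mol in the 3,5-difluorophenyl member's case and 18.3 kcal/mol in the propyl member's, so that the 3,5-difluorophenyl member lies 2.9 kcal/mol lower.

On paper, the propyl member's reaction forwards and the 3,5-difluorophenyl member's backwards add up to an exchange, whose energy is the propyl member's reaction energy less the 3,5-difluorophenyl member's.

Between B3LYP/def2-SVP and B3LYP-D3(BJ)/def2-SVP the shifts in reaction energy are +8.8 kcal/mol for the 3,5-difluorophenyl member, +7.7 kcal/mol for the propyl member; the difference reads +4.0 kcal/mol at B3LYP/def2-SVP and +2.9 kcal/mol at B3LYP-D3(BJ)/def2-SVP and so changes by 1.1 kcal/mol.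

In this class, where 82 pairs of 64 reactions are counted, 0.5 kcal/mol is the median size of a difference's change, 7.0 kcal/mol that of a reaction energy's shift; in eight pairs out of ten the change is 1.0 kcal/mol or less; ranking is possible at B3LYP/def2-SVP for 66 pairs: at B3LYP-D3(BJ)/def2-SVP the ranking comes out the same in 62, opposite in none, too close to call in 4; this pair is one of the pairs counted for the class.

Looking ahead to the next pair of this class, take the difference as it stands at B3LYP/def2-SVP and use that value at B3LYP-D3(BJ)/def2-SVP: eight pairs out of ten stay within 1.0 kcal/mol; the lower member stays the lower in 62 of 66 pairs that can be ranked; a difference changes by 0.5 kcal/mol in the median, a reaction energy on its own shifts by 7.0 kcal/mol: at least twice as much; whether either level is right in itself, these counts do not say.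

This pair's own difference changes by 1.1 kcal/mol between the two settings, outside the rule's 1.0 kcal/mol; the ranking is the same both times: the 3,5-difluorophenyl member lies lower at B3LYP/def2-SVP and at B3LYP-D3(BJ)/def2-SVP.

How often such an estimate holds was counted on some computed cases of the class; for further cases it may hold less often.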